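I start with what is drawn. The first molecule is `C/[N+:4]([CH2-:7])=[CH:9]\C#N`. N4 carries a methyl group and the formal positive charge. C7 is a bare methylene end with the formal negative charge. C9 bears a cyano group. The second molecule is `C[C:3]#[C:2]C#N`. C3 bears a methyl group, C2 a cyano group. C9-C2 forms and C7-C3 forms, so a ring closes. The product `C[C:3]1=[C:2](C#N)[C@@H:9](C#N)[N:4](C)[CH2:7]1` is a five-membered ring. C2-C3 drops to a double bond, and N4-C9 drops to a single bond.

How high is the climb? The forecaster reasoned that the cyano group on C9 stabilises the ylide. It reasoned that the methyl group on C3 donates into the alkyne and hampers the approach. Both effects should push the barrier up. The forecaster judged such additions to cyano-bearing alkynes to be among the quickest of their kind. For the reaction energy, the forecaster argued that two pi bonds are traded for two new sigma bonds. It thought that the new double bond keeps its conjugation with a cyano group, so the release of energy should be strong.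

Now I need numbers. A convention comes with them: energies are given in electronic energy at ωB97M-V/def2-TZVP//B3LYP-D3(BJ)/def2-SVP in the gas phase, unless something else is named, and a barrier is counted from the separated molecules. The computed saddle point has a barrier of 3.2 kcal/mol in electronic energy above the separated molecules at ωB97M-V/def2-TZVP//B3LYP-D3(BJ)/def2-SVP in the gas phase. On that height, the blind forecast of 9.0 kcal/mol for the barrier in electronic energy above the separated molecules at ωB97M-V/def2-TZVP//B3LYP-D3(BJ)/def2-SVP in the gas phase lies 5.8 kcal/mol over the calculated value. The whole step shows a reaction energy of -77.3 kcal/mol in electronic energy between the separate, relaxed molecules of the two sides at ωB97M-V/def2-TZVP//B3LYP-D3(BJ)/def2-SVP in the gas phase. The blind forecast of -58.0 kcal/mol for the reaction energy in electronic energy between the separate, relaxed molecules of the two sides at ωB97M-V/def2-TZVP//B3LYP-D3(BJ)/def2-SVP in the gas phase lies 19.3 kcal/mol over the calculated value.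

I commit to that barrier and change the kind of energy, one move at a time. Zero-point energy is the vibrational energy that a molecule keeps even in its lowest vibrational state. With it I get a barrier of 4.5 kcal/mol in electronic energy with zero-point energy above the separated molecules at ωB97M-V/def2-TZVP//B3LYP-D3(BJ)/def2-SVP in the gas phase. Enthalpy is next: going from electronic energy to enthalpy at B3LYP-D3(BJ)/def2-SVP in the gas phase moves the barrier, counted from the separated molecules, by 0.9 kcal/mol, which counts as about the same. Then free energy, where going from electronic energy to free energy (harmonic, 1 atm) at B3LYP-D3(BJ)/def2-SVP in the gas phase raises the barrier, counted from the separated molecules, by 12.5 kcal/mol. That leaves me with a barrier of 15.7 kcal/mol in free energy (harmonic, 1 atm) above the separated molecules at ωB97M-V/def2-TZVP//B3LYP-D3(BJ)/def2-SVP in the gas phase. I treat the low modes differently and find a barrier of 16.4 kcal/mol in free energy (low modes after Grimme, 1 atm) above the separated molecules at ωB97M-V/def2-TZVP//B3LYP-D3(BJ)/def2-SVP in the gas phase. I switch the standard state and arrive at a barrier of 14.5 kcal/mol in free energy (low modes after Grimme, 1 M) above the separated molecules at ωB97M-V/def2-TZVP//B3LYP-D3(BJ)/def2-SVP in the gas phase.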